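`C[Si:8](C)(C)[C:5](c1ccc(Cl)cc1)=[O:3]`

The carbonyl carbon C5 in `C[Si:8](C)(C)[C:5](c1ccc(Cl)cc1)=[O:3]>>C[Si:8](C)(C)[O:3][C:5]c1ccc(Cl)cc1` has three neighbours: the doubly bonded oxygen O3, the silicon Si8 and a benzene ring. Si8 carries three methyl groups besides C5, so it has four carbon neighbours in all. O3 has C5 as its one neighbour and carries nothing else. The benzene ring is joined to C5 through one ring carbon, and a chlorine stands on the ring carbon opposite that one, at the para position. The step drawn here, read from left to right, is a 1,2-shift of silicon from carbon to oxygen in an acylsilane.

There is one molecule on the left and one on the right, made of the same atoms, and neither structure as drawn carries a formal charge. Three bonds change, and all of them lie among the same three atoms, Si8, C5 and O3. One bond forms and one breaks. The Si8-O3 bond forms, a link absent from the reactant. The Si8-C5 bond breaks, leaving silicon and C5 with no direct link. The C5-O3 bond drops to a single bond. The three methyl groups stay on Si8, and the chlorine-bearing benzene ring stays on C5; none of those bonds changes in this step. In the product, O3 bears Si8 and C5, each through a single bond, and Si8 bears O3 in place of C5. C5 is left with two neighbours as drawn, O3 and the benzene ring, and it carries no hydrogen.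

Barriers from the reactant at its lowest located minimum, in electronic energy, in the gas phase, on geometries optimised at B3LYP-D3(BJ)/def2-SVP. This step's barrier is 33.1 kcal/mol at B3LYP/def2-SVP and 35.2 kcal/mol at B3LYP-D3(BJ)/def2-SVP: it moves by +2.1 kcal/mol. Its class, 77 steps computed alike, has a median of +1.4 kcal/mol for that change, with eight of ten from +0.6 kcal/mol to +2.1 kcal/mol: this step lies at the upper edge of that span. Add the class's median to a barrier at B3LYP/def2-SVP: in eight of ten or more of these steps the sum lay within 0.8 kcal/mol of the barrier at B3LYP-D3(BJ)/def2-SVP; on a next step of the class allow for as much. This step's own sum, 34.5 kcal/mol, misses its barrier at B3LYP-D3(BJ)/def2-SVP by 0.7 kcal/mol: within the allowance; without the median added the miss is 2.1 kcal/mol; this step is one of the 77 steps counted.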